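A: How high is the barrier for this step?

B: Take the drawing first.

`[Pd+:2]([c:4]1nnc(-c2cc3c(oc2=O)ccc(C)c3)cc1)(<-[OH:5][B-:1](O)(O)[c:3]1ccc(F)cc1)<-[P:6](C1CCCCC1)(C1CCCCC1)C1CCCCC1>>[Pd:2]([c:4]1nnc(-c2c(=O)oc3ccc(C)cc3c2)cc1)(<-[OH:5][B:1](O)O)(<-[P:6](C1CCCCC1)(C1CCCCC1)C1CCCCC1)[c:3]1ccc(F)cc1`

A: What happens here is the transmetalation of an aryl boronate to palladium.

B: Everything quoted here has one origin. OrbMol v2 (a neural network potential) supplied coordinates and energies.

A: What sits on palladium in the starting form?

B: C4 comes first, a ring carbon of a pyridazine, the six-membered ring with two neighbouring nitrogens. Across that ring from C4 hangs a coumarin, a benzene ring fused to a ring holding a carbonyl beside the ring oxygen, with one methyl group on the benzene part. O5 is the second contact, a hydroxy oxygen that gives both its electrons to the metal. Pd2 carries tricyclohexylphosphine through P6.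

A: And on boron?

B: B1 holds O5, two further hydroxy groups and C3, a carbon of a phenyl ring with fluorine para to it. The drawing puts a plus charge on palladium and a minus charge on boron.

A: Which group moves?

B: The fluorophenyl ring. C3 leaves B1 for Pd2. The coumarin, the pyridazine and O5 keep their places in both drawn forms. At the end palladium shows four drawn bonds and boron three oxygens, and neither atom carries a charge.

A: Where does C3 sit before anything happens, and how does it travel?

B: C3 already touches Pd2 at the start, though the drawing shows no bond between the two. Pd2-C3 moves from 2.32 Å through 2.15 Å at the top of the barrier to 2.04 Å. In the starting form the angle Pd2-C3-B1 is 86°, at the top of the barrier 77°.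

A: What about its bond to boron?

B: C3-B1 is 1.66 Å in the starting form and 1.99 Å at the top of the barrier.

A: Does boron keep its shape along the way?

B: The sum of the three oxygen-boron-oxygen angles at B1 is 329° in the starting form, 342° at the top of the barrier and 360° in the final form.

A: How are the groups arranged around palladium?

B: At the top of the barrier C3 stands opposite P6, and O5 opposite C4. At the top of the barrier the angle P6-Pd2-C3 is 179°, in the final form 174°. Pd2-P6 comes to 2.33 Å at the top of the barrier, against 2.27 Å in the starting form and 2.40 Å in the final form.

A: Now the height, then.

B: Gas-phase electronic energy is meant, counted from the starting minimum. The step requires a climb of 13.3 kcal/mol to the saddle point. One initial conformer stands behind the barrier.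

A: Where does it finish?

B: Counted from the start, the final form is 4.0 kcal/mol lower. That form faces a return barrier of 17.3 kcal/mol.

A: What stands behind these figures?

B: The potential approximates ωB97M-V/def2-TZVPD.

A: Does this walk cover the whole cycle?

B: This is a single step of the cycle, from a complex taken as formed.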